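`CC(C)(C)[C:8]([O:5][CH2:3][CH:6]=[CH2:7])=[S:1]`

A: Start with the ring of six reacting atoms at the saddle point: S1, C8, O5, C3, C6 and C7, in a boat shape. The step as drawn is `CC(C)(C)[C:8]([O:5][CH2:3][CH:6]=[CH2:7])=[S:1]>>CC(C)(C)[C:8](=[O:5])[S:1][CH2:7][CH:6]=[CH2:3]`.

B: Which bonds change on the way across?

A: S1-C7 forms and O5-C3 breaks. In the drawn structures, C8-O5 rises to a double bond and S1-C8 drops to a single bond. On the other side of the ring, C3-C6 rises to a double bond and C6-C7 drops to a single bond. C8 carries its tert-butyl group on both sides of the arrow.

B: So what kind of step is this?

A: As drawn, from left to right, this step is a concerted [3,3] rearrangement of an O-allylic thiono compound to the S-allylic thiolo compound.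

B: Where does the geometry come from?

A: The saddle point and the minima on both sides were optimised at B3LYP-D3(BJ)/def2-SVP. Every other level is a single point on those optimised structures.

B: Then the questions are open. How high is the barrier, where do the two sides lie relative to each other, and how far do these numbers differ from level to level?

A: Barriers are counted from the reactant at its lowest located minimum; unless something else is named they are given in electronic energy, in the gas phase, at B3LYP-D3(BJ)/def2-SVP. The calculation gives a barrier of 27.6 kcal/mol in electronic energy above the reactant at its lowest located minimum at B3LYP-D3(BJ)/def2-SVP in the gas phase. Beside it stands a reaction energy in electronic energy between the separate, relaxed molecules of the two sides at B3LYP-D3(BJ)/def2-SVP in the gas phase that comes to -12.3 kcal/mol.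

B: Next, a change of basis set alone. What does B3LYP-D3(BJ)/def2-TZVP give for the two numbers, and what is the shift against the level of the geometry?

A: This single point yields a barrier of 26.5 kcal/mol in electronic energy above the reactant at its lowest located minimum at B3LYP-D3(BJ)/def2-TZVP//B3LYP-D3(BJ)/def2-SVP in the gas phase. For the two sides it has a reaction energy in electronic energy between the separate, relaxed molecules of the two sides at B3LYP-D3(BJ)/def2-TZVP//B3LYP-D3(BJ)/def2-SVP in the gas phase that comes to -14.4 kcal/mol. Going from B3LYP-D3(BJ)/def2-SVP to B3LYP-D3(BJ)/def2-TZVP//B3LYP-D3(BJ)/def2-SVP, in electronic energy in the gas phase, lowers the barrier, counted from the reactant at its lowest located minimum, by 1.1 kcal/mol.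

B: Now the other way round: the basis set of the geometry's level with another functional, PBE0-D3(BJ)/def2-SVP. What stands there?

A: Here the barrier entry is a barrier of 30.2 kcal/mol in electronic energy above the reactant at its lowest located minimum at PBE0-D3(BJ)/def2-SVP//B3LYP-D3(BJ)/def2-SVP in the gas phase. The two sides are separated by a reaction energy in electronic energy between the separate, relaxed molecules of the two sides at PBE0-D3(BJ)/def2-SVP//B3LYP-D3(BJ)/def2-SVP in the gas phase that comes to -12.6 kcal/mol. Going from B3LYP-D3(BJ)/def2-SVP to PBE0-D3(BJ)/def2-SVP//B3LYP-D3(BJ)/def2-SVP, in electronic energy in the gas phase, raises the barrier, counted from the reactant at its lowest located minimum, by 2.6 kcal/mol.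

B: Two levels remain. What about M06-2X/def2-TZVP?

A: That single point yields a barrier of 34.1 kcal/mol in electronic energy above the reactant at its lowest located minimum at M06-2X/def2-TZVP//B3LYP-D3(BJ)/def2-SVP in the gas phase. Next to it comes a reaction energy in electronic energy between the separate, relaxed molecules of the two sides at M06-2X/def2-TZVP//B3LYP-D3(BJ)/def2-SVP in the gas phase that comes to -12.5 kcal/mol. Going from B3LYP-D3(BJ)/def2-SVP to M06-2X/def2-TZVP//B3LYP-D3(BJ)/def2-SVP, in electronic energy in the gas phase, raises the barrier, counted from the reactant at its lowest located minimum, by 6.5 kcal/mol.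

B: And the last one, ωB97X-D/def2-TZVP, with the same questions?

A: The calculation there arrives at a barrier of 32.8 kcal/mol in electronic energy above the reactant at its lowest located minimum at ωB97X-D/def2-TZVP//B3LYP-D3(BJ)/def2-SVP in the gas phase. For the two sides it has a reaction energy in electronic energy between the separate, relaxed molecules of the two sides at ωB97X-D/def2-TZVP//B3LYP-D3(BJ)/def2-SVP in the gas phase that comes to -14.2 kcal/mol. Going from B3LYP-D3(BJ)/def2-SVP to ωB97X-D/def2-TZVP//B3LYP-D3(BJ)/def2-SVP, in electronic energy in the gas phase, raises the barrier, counted from the reactant at its lowest located minimum, by 5.2 kcal/mol.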